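`CC(=O)C[c:7]1[n:6][n:1][n:4](C)[n:5]1`

C7 carries a methylene group, and that methylene is joined to the carbonyl carbon of an acetyl group. N4 carries a methyl group. N1, N5 and N6 carry no substituent. The drawn ring has five members: one carbon and four nitrogens.

The reaction as drawn is `CC(=O)C[c:7]1[n:6][n:1][n:4](C)[n:5]1>>CC(=O)C[C:7]#[N+:5][N-:4]C.[N:6]#[N:1]`. As drawn, from left to right, this step is a loss of dinitrogen from a 2,5-disubstituted tetrazole to a nitrile imine.

Reading the two sides against each other, C7-N6 breaks and N4-N1 breaks. N1 and N6 leave as a molecule of their own, joined by a triple bond. C7 and N5 stay behind, also joined by a triple bond, with the positive formal charge on N5 and the negative one on N4.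

A drawing gives no height, so what has to be known? The saddle point and the minima on both sides were optimised at B3LYP-D3(BJ)/def2-SVP, and B3LYP-D3(BJ)/def2-TZVP and M06-2X/6-31G(d) are single points on those geometries. How high is the barrier at each of these levels? How far apart do the numbers lie? Energies are given in electronic energy at B3LYP-D3(BJ)/def2-SVP in the gas phase, unless something else is named, and a barrier is counted from the reactant at its lowest located minimum.

The starting figure comes from the level that located the structures: the calculation gives a barrier of 44.2 kcal/mol in electronic energy above the reactant at its lowest located minimum at B3LYP-D3(BJ)/def2-SVP in the gas phase. Changing only the basis set yields a barrier of 40.9 kcal/mol in electronic energy above the reactant at its lowest located minimum at B3LYP-D3(BJ)/def2-TZVP//B3LYP-D3(BJ)/def2-SVP in the gas phase. Changing both functional and basis set yields a barrier of 52.5 kcal/mol in electronic energy above the reactant at its lowest located minimum at M06-2X/6-31G(d)//B3LYP-D3(BJ)/def2-SVP in the gas phase.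

A barrier leaves the two sides of the equation unsettled, so how do they stand to each other? Taken in the same order, the first figure is a reaction energy of 27.7 kcal/mol in electronic energy between the separate, relaxed molecules of the two sides at B3LYP-D3(BJ)/def2-SVP in the gas phase. The second is a reaction energy of 20.6 kcal/mol in electronic energy between the separate, relaxed molecules of the two sides at B3LYP-D3(BJ)/def2-TZVP//B3LYP-D3(BJ)/def2-SVP in the gas phase. The third is a reaction energy of 31.6 kcal/mol in electronic energy between the separate, relaxed molecules of the two sides at M06-2X/6-31G(d)//B3LYP-D3(BJ)/def2-SVP in the gas phase.

What remains to be checked is the size and direction of each shift in the barrier, measured against the level of the geometries. Beginning with the basis set, in electronic energy in the gas phase, the change from B3LYP-D3(BJ)/def2-SVP to B3LYP-D3(BJ)/def2-TZVP//B3LYP-D3(BJ)/def2-SVP lowers the barrier, counted from the reactant at its lowest located minimum, by 3.3 kcal/mol. And the remaining level? In electronic energy in the gas phase, the change from B3LYP-D3(BJ)/def2-SVP to M06-2X/6-31G(d)//B3LYP-D3(BJ)/def2-SVP raises the barrier, counted from the reactant at its lowest located minimum, by 8.3 kcal/mol.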